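Notes on the groups at the reacting atoms, straight off the drawing: `CC(C)[C:2]([C:4](C)=[O:8])=[C:1]=[O:7].C[CH:3]=[O:5]>>CC(C)[C:2]1=[C:4](C)[O:8][C@H:3](C)[O:5][C:1]1=[O:7]`.

As drawn, from left to right, this step is a [4+2] cycloaddition of an alpha-oxoketene with a carbonyl compound to a 1,3-dioxin-4-one.

The oxoketene is `CC(C)[C:2]([C:4](C)=[O:8])=[C:1]=[O:7]`. Its C2 carries an isopropyl group and no hydrogen, is double-bonded to the ketene carbon C1, and is single-bonded to C4. C1 bears just C2 and the oxygen O7. C4 is the carbonyl carbon of an acetyl group: it holds a methyl group and the double-bonded oxygen O8. The partner is `C[CH:3]=[O:5]`, acetaldehyde, whose carbon C3 bears one hydrogen and one methyl group and is double-bonded to O5.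

Four atoms of the oxoketene take part, O8, C4, C2 and C1, and two of the aldehyde, C3 and O5. Nothing leaves: every atom of both molecules ends up in the product.

Two bonds form. O8-C3 joins the acetyl oxygen to the aldehyde carbon, and C1-O5 joins the ketene carbon to the aldehyde oxygen. On the oxoketene side, O8-C4 drops to a single bond, C2-C1 drops to a single bond, and C4-C2 rises to a double bond. On the aldehyde side, C3-O5 drops to a single bond.

What is new in `CC(C)[C:2]1=[C:4](C)[O:8][C@H:3](C)[O:5][C:1]1=[O:7]` is a six-membered ring with two oxygens in it, O5 and O8, both on C3. C3 now bears hydrogen, methyl and those two oxygens, and it is drawn as a stereocentre. C1 is now an ester carbonyl carbon, with O7 and O5 on it. The new ring double bond has the isopropyl group at C2 and the methyl group at C4.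

The geometries come from B3LYP-D3(BJ)/def2-SVP; the barriers, electronic energies in the gas phase, count from the separated molecules.

At B3LYP-D3(BJ)/def2-SVP this step's barrier is 3.0 kcal/mol, at ωB97M-V/def2-TZVP 7.4 kcal/mol: a move by +4.4 kcal/mol.

Eight of ten of the 67 steps of its class computed alike show a move between +3.6 kcal/mol and +5.6 kcal/mol, with a median of +4.6 kcal/mol: this step lies inside that span.

What to allow for on a next step of this class computed alike: 1.0 kcal/mol around the barrier at B3LYP-D3(BJ)/def2-SVP with the class's median added, as in eight of ten or more of these steps.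

This step's own sum, 7.6 kcal/mol, misses its barrier at ωB97M-V/def2-TZVP by 0.2 kcal/mol: within the allowance; with nothing added the two barriers lie 4.4 kcal/mol apart; this step is itself among the 67 steps counted.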